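The bonds to be made and changed stand between labelled atoms in the reaction `C/[N+:5]([CH2-:4])=[CH:8]\C#N.CN(C)C(=O)[CH:7]=[CH2:1]>>CN(C)C(=O)[C@@H:7]1[C@H:8](C#N)[N:5](C)[CH2:4][CH2:1]1`. The step drawn here, read from left to right, is a 1,3-dipolar cycloaddition of an azomethine ylide to an alkene. Two bonds form, C8-C7 and C4-C1, and C7-C1 drops to a single bond. The bond C4-N5 is drawn as a single bond on both sides of the arrow. Every heavy atom of the two reactants stays in the product, and no drawn bond breaks.

The azomethine ylide is `C/[N+:5]([CH2-:4])=[CH:8]\C#N`. Its three-atom unit runs C4, N5, C8. C4 is a methylene end with two hydrogens and the formal negative charge. N5 bears the formal positive charge and a methyl group, and it is drawn doubly bonded to C8. C8 carries one hydrogen and a cyano group, so a substituent other than hydrogen stands directly on this end of the ylide, while the C4 end has hydrogens alone. Each end of the three-atom unit receives one new bond.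

The alkene is `CN(C)C(=O)[CH:7]=[CH2:1]`. Its double bond joins C7 and C1. C1 is a terminal methylene with two hydrogens. C7 carries one hydrogen and the carbonyl carbon of a dimethylamide group, whose carbonyl carbon bears the oxygen and a nitrogen with two methyl groups. Of the four carbons that take up new bonds, two therefore carry a group other than hydrogen: C8 the cyano group and C7 the dimethylamide group. These two carbons are the ones joined in C8-C7, and the two methylene carbons are the ones joined in C4-C1.

The product is `CN(C)C(=O)[C@@H:7]1[C@H:8](C#N)[N:5](C)[CH2:4][CH2:1]1`. It contains a five-membered ring that reads C7, C8, N5, C4, C1 and back to C7. N5 now has three single bonds, one of them to its methyl group, and the molecule carries no formal charge. C4 and C1 are neighbouring methylene groups of the ring. C7 and C8 are neighbouring stereocentres, each with one hydrogen, and the dimethylamide and cyano groups stand on them as substituents of the ring. The transition state of this step has the shape endo, with the amide carbonyl group s-cis to the reacting double bond beside it.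

Counted from the complex of the two partners, the energies are electronic, at B3LYP-D3(BJ)/def2-SVP in the gas phase; how far a bond has come is measured by the share made of its change in Wiberg bond order from end to end of the path. The step has a barrier of 3.0 kcal/mol and a reaction energy of -39.9 kcal/mol. The saddle point in numbers: C8-C7 2.60 Å (bond order 0.18) and C4-C1 2.26 Å (bond order 0.33). The 258 steps of its class, computed alike, have a median of 27% for how far the two forming bonds have come at the saddle point, and eight of ten lie between 20% and 30%; here it is 23% on the mean: this step lies inside that span. Cut in two at their median reaction energy, -43.0 kcal/mol, these steps stand so: the more downhill half has its saddle points at a median of 26%, the other half at 27%: within a point of each other: in this class the two halves do not part; this step is of the less downhill half. Beside two other classes computed alike, from the most downhill on, each with its median reaction energy and the median of how far the bonds have come at its saddle points: this step's class, 258 steps: -43.0 kcal/mol, 27%; a four-electron ring opening of a 2H-oxete, 209 steps: -27.6 kcal/mol, 48%; a retro-Diels-Alder loss of an alkyne from a 7-oxanorbornadiene to a furan, 90 steps: +11.2 kcal/mol, 60%. In this step's class the bonds have come within 7 points of the class's median in eight of ten or more of the steps: so much to allow for on a next step of the class. This step's reaction energy is better taken from ωB97M-V/def2-TZVP, which on the same geometries gives -50.2 kcal/mol. At ωB97M-V/def2-TZVP the median reaction energy for this step's class would be about -52 kcal/mol in place of -43.0 kcal/mol.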